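What sits on the reacting atoms? Begin with the drawing, `CC[N:6]=[N+:4]=[N-:8].c1coc([C:7]#[CH:2])n1>>CC[n:6]1[n:4][n:8][c:7](-c2ncco2)[cH:2]1`. The alkyne `[CH:2]#[C:7]c1ncco1` carries the oxazole ring on C7 and only a hydrogen on C2. N6-C2 and N8-C7 form in the same step and close a ring of five atoms. The second member is the same reaction with one group exchanged: `C=C[N:6]=[N+:4]=[N-:8]` stands in place of `CC[N:6]=[N+:4]=[N-:8]`, a vinyl group where the ethyl group stood. That group sits directly on N6. N6 is a reacting atom, the nitrogen end of the new bond N6-C2.

What should a vinyl group do in that position? The forecaster reasoned that conjugation would extend the pi system of the azide and spread the charge on the bending dipole. It expected the vinyl azide to reach its transition-state geometry with less distortion and to pair better with an alkyne that it judged electron-poor. It thought the ethyl member would bear the full distortion with weak inductive help only. It reasoned that conjugation lost on bending would cancel part of that gain. The forecaster expected the vinyl azide to have the lower barrier.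

Barriers are counted from the separated molecules; unless something else is named they are given in electronic energy, in the gas phase, at ωB97M-V/def2-TZVP//B3LYP-D3(BJ)/def2-SVP. On the ordering of the two members, the blind forecast that the vinyl member would have the lower barrier does not hold: the barrier in electronic energy above the separated molecules at ωB97M-V/def2-TZVP//B3LYP-D3(BJ)/def2-SVP in the gas phase for the ethyl member, 18.2 kcal/mol, is lower than that for the vinyl member, 20.0 kcal/mol. The blind forecast of 1.5 kcal/mol for the gap by which the vinyl member would lie below the other, both barriers taken in electronic energy above the separated molecules at ωB97M-V/def2-TZVP//B3LYP-D3(BJ)/def2-SVP in the gas phase, came out 3.3 kcal/mol too large. How far apart do the two barriers stand? The barrier in electronic energy above the separated molecules at ωB97M-V/def2-TZVP//B3LYP-D3(BJ)/def2-SVP in the gas phase of the vinyl member lies 1.8 kcal/mol above that of the ethyl member.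

What do the two transition states look like, bond by bond? Start with N6-C2, the new bond at the atom carrying the varied group. N6-C2 at the transition state of the vinyl member, 2.16 Å, is longer than that bond at the transition state of the ethyl member, 2.11 Å. The other new bond stands at the opposite end of the azide, on N8. N8-C7 at the transition state of the ethyl member, 2.31 Å, is longer than that bond at the transition state of the vinyl member, 2.25 Å. And within each member? N8-C7 at the transition state of the ethyl member, 2.31 Å, is longer than N6-C2, 2.11 Å, and N8-C7 at the transition state of the vinyl member, 2.25 Å, is longer than N6-C2, 2.16 Å.

A length is only a distance, though. How much of its own change has each bond made? The bond orders are of Wiberg's kind, in the IAO basis, at B3LYP-D3(BJ)/def2-SVP. Looked at member against member, the two members are about the same in the share of its change in bond order that N6-C2 has made and the share of its change in bond order that N8-C7 has made, all at the transition state. About the vinyl azide taken singly, the calculation adds that N6-C2 and N8-C7 are about equally far along at the transition state of the vinyl member. And where on the path do these structures stand? In the calculation, the transition state is early in both members.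

Where does the step end? The reaction energy in electronic energy between the separate, relaxed molecules of the two sides at ωB97M-V/def2-TZVP//B3LYP-D3(BJ)/def2-SVP in the gas phase for the ethyl member, -79.4 kcal/mol, is lower than that for the vinyl member, -76.0 kcal/mol. One check remains, on the method. The barrier in electronic energy above the separated molecules at B3LYP-D3(BJ)/def2-SVP in the gas phase for the ethyl member, 13.2 kcal/mol, is lower than that for the vinyl member, 14.4 kcal/mol.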